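The structures as drawn already say a good deal about this case. In `CC(=O)/[CH:3]=[N+:2](/C)[O-:1]`, C3 carries a hydrogen and an acetyl group, while N2 carries a methyl group and O1; the formal positive charge stands on N2 and the formal negative charge on O1. In `FC(F)(F)C(F)(F)[CH:8]=[CH2:6]`, C8 carries the pentafluoroethyl group, and C6 is a methylene end. The step as drawn is `CC(=O)/[CH:3]=[N+:2](/C)[O-:1].FC(F)(F)C(F)(F)[CH:8]=[CH2:6]>>CC(=O)[C@H:3]1[N:2](C)[O:1][CH2:6][C@H:8]1C(F)(F)C(F)(F)F`.

As drawn, from left to right, this step is a 1,3-dipolar cycloaddition of a nitrone to an alkene.

Two bonds form, C3-C8 and O1-C6. C3-N2 drops to a single bond, and C8-C6 drops to a single bond. The product contains a ring of five atoms: C3, N2, O1, C6 and C8. The transition state discussed here is the exo one, with pentafluoroethyl as the reference group, and the carbonyl group on C3 is s-trans. Its reacting atoms form a ring of five atoms.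

Three questions remain open. How high does this saddle point lie above the separated molecules? Does that height stay put when other levels are applied to the same geometries? Where does the path end?

The first question calls for a convention. Here, energies are given in electronic energy at ωB97M-V/def2-TZVP//B3LYP-D3(BJ)/def2-SVP in the gas phase, unless something else is named, and a barrier is counted from the separated molecules. For the exo saddle point, the calculation finds a barrier of 13.4 kcal/mol in electronic energy above the separated molecules at ωB97M-V/def2-TZVP//B3LYP-D3(BJ)/def2-SVP in the gas phase. That figure belongs to the level it names, and the same structures carry other figures.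

Side by side, the barrier in electronic energy above the separated molecules in the gas phase, always with the saddle point and the minima on both sides as optimised at B3LYP-D3(BJ)/def2-SVP, comes to 7.9 kcal/mol at B3LYP-D3(BJ)/def2-SVP, 17.2 kcal/mol at B3LYP/6-31G(d), 15.0 kcal/mol at B3LYP-D3(BJ)/def2-TZVP, 7.9 kcal/mol at M06-2X/6-31G(d) and 13.4 kcal/mol at ωB97M-V/def2-TZVP. Three of these levels can also be set against the one that supplied the geometries. In electronic energy in the gas phase, the change from B3LYP-D3(BJ)/def2-SVP to B3LYP/6-31G(d)//B3LYP-D3(BJ)/def2-SVP raises the barrier, counted from the separated molecules, by 9.3 kcal/mol. Next, in electronic energy in the gas phase, the change from B3LYP-D3(BJ)/def2-SVP to B3LYP-D3(BJ)/def2-TZVP//B3LYP-D3(BJ)/def2-SVP raises the barrier, counted from the separated molecules, by 7.1 kcal/mol. For the third comparison, in electronic energy in the gas phase, the change from B3LYP-D3(BJ)/def2-SVP to M06-2X/6-31G(d)//B3LYP-D3(BJ)/def2-SVP moves the barrier, counted from the separated molecules, by 0.0 kcal/mol, which counts as about the same.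

The remaining question concerns the far end of the path, where the five-membered ring stands closed. The step shows a reaction energy in electronic energy between the minima at the two ends of the path at B3LYP-D3(BJ)/def2-SVP in the gas phase that comes to -18.0 kcal/mol. The calculation also returns a reaction energy in electronic energy between the minima at the two ends of the path at ωB97M-V/def2-TZVP//B3LYP-D3(BJ)/def2-SVP in the gas phase that comes to -24.7 kcal/mol.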